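Student: When somebody quotes the barrier of this rearrangement, which number do they mean?

Start with the drawn molecule, `CNC(=O)[C@H:1]([CH:6]=[CH2:8])[O:2][C:9](C)=[CH2:7]`. C1 carries three things: the methylamide group, the vinyl group made of C6 and C8, and the ether oxygen O2. O2 is bonded on its other side to C9, which bears a methyl group and the terminal methylene C7. In the step, C7-C8 forms and O2-C1 breaks. C9-O2 rises to a double bond and C1-C6 rises to a double bond, while C7-C9 drops to a single bond and C6-C8 drops to a single bond. The result is `CNC(=O)/[CH:1]=[CH:6]/[CH2:8][CH2:7][C:9](C)=[O:2]`, a methyl ketone whose new alkene stands next to the amide carbonyl. At the saddle point the reacting atoms form a ring of six atoms, in the boat shape.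

From the structures alone, the forecaster reasoned that the amide group on C1 should ease the breaking of the bond to oxygen somewhat. It reasoned that the boat should cost extra against a chair, so that the barrier would end up above that of the chair of an unsubstituted parent. For the reaction energy, the forecaster expected a clear release of energy from the new carbonyl group. It thought that the methyl ketone and the alkene beside the amide would add to it.

Now an energy needs its convention: what follows is electronic energy at ωB97M-V/def2-TZVP on geometries from B3LYP-D3(BJ)/def2-SVP in the gas phase wherever nothing else is named, with each barrier counted from the reactant at its lowest located minimum. For this saddle point the calculation gives a barrier of 35.8 kcal/mol in electronic energy above the reactant at its lowest located minimum at ωB97M-V/def2-TZVP//B3LYP-D3(BJ)/def2-SVP in the gas phase. On the height of the climb: the blind forecast of 30.0 kcal/mol for the barrier in electronic energy above the reactant at its lowest located minimum at ωB97M-V/def2-TZVP//B3LYP-D3(BJ)/def2-SVP in the gas phase came out 5.8 kcal/mol too low. The product side comes out with a -20.6 kcal/mol reaction energy in electronic energy between the separate, relaxed molecules of the two sides at ωB97M-V/def2-TZVP//B3LYP-D3(BJ)/def2-SVP in the gas phase. The blind forecast of -21.0 kcal/mol for the reaction energy in electronic energy between the separate, relaxed molecules of the two sides at ωB97M-V/def2-TZVP//B3LYP-D3(BJ)/def2-SVP in the gas phase came out 0.4 kcal/mol too low, which counts as a hit.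

The same saddle point can carry other numbers: keeping the structures of the saddle point and of the minima on both sides as B3LYP-D3(BJ)/def2-SVP gave them, the barrier in electronic energy above the reactant at its lowest located minimum in the gas phase is 27.9 kcal/mol at B3LYP-D3(BJ)/def2-SVP, 25.9 kcal/mol at B3LYP-D3(BJ)/6-31G(d), 33.4 kcal/mol at ωB97X-D/6-311+G(d,p), 35.7 kcal/mol at ωB97X-D/def2-SVP and 35.8 kcal/mol at ωB97M-V/def2-TZVP. Set against the geometry's own level, in electronic energy in the gas phase, the change from B3LYP-D3(BJ)/def2-SVP to B3LYP-D3(BJ)/6-31G(d)//B3LYP-D3(BJ)/def2-SVP lowers the barrier, counted from the reactant at its lowest located minimum, by 2.0 kcal/mol. With another functional, in electronic energy in the gas phase, the change from B3LYP-D3(BJ)/def2-SVP to ωB97X-D/def2-SVP//B3LYP-D3(BJ)/def2-SVP raises the barrier, counted from the reactant at its lowest located minimum, by 7.8 kcal/mol. Then, in electronic energy in the gas phase, the change from B3LYP-D3(BJ)/def2-SVP to ωB97X-D/6-311+G(d,p)//B3LYP-D3(BJ)/def2-SVP raises the barrier, counted from the reactant at its lowest located minimum, by 5.6 kcal/mol. The medium comes at the end: going from the gas phase to the SMD (solvation model based on density) continuum model of toluene at B3LYP-D3(BJ)/def2-SVP, in electronic energy, moves the barrier, counted from the reactant at its lowest located minimum, by 0.8 kcal/mol, which counts as about the same. For the other solvent, going from the gas phase to the SMD (solvation model based on density) continuum model of acetonitrile at B3LYP-D3(BJ)/def2-SVP, in electronic energy, moves the barrier, counted from the reactant at its lowest located minimum, by 0.8 kcal/mol, which counts as about the same.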